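Let us put both molecules on the board and read what sits on the reacting atoms. On the left we have `[BH3-:3][NH3+:6]`: boron and nitrogen joined by a single bond, with a formal negative charge drawn on B3 and a formal positive charge drawn on N6. B3 carries three hydrogens, H3 among them, and N6 carries three hydrogens, H6 among them. Beside it we have `COc1ccccc1[C:7](C)=[O:5]`: a benzene ring bearing two neighbouring groups, a methoxy group and an acetyl group. C7 is the carbonyl carbon of that acetyl group. It carries a methyl group and the ring, and O5 is doubly bonded to it.

As drawn, from left to right, this step is a transfer of two hydrogens from an amine borane to a carbonyl group.

Now we list what the drawing demands. On the amine borane, B3-H3 breaks and H6-N6 breaks. On the carbonyl group, H3-C7 forms and H6-O5 forms, and C7-O5 drops to a single bond. On the right of the arrow we draw `[BH2:3][NH2:6]`, with boron and nitrogen each keeping two hydrogens and the formal charges gone. Next to it we draw `COc1ccccc1[C@@H:7](C)[OH:5]`, where C7 now carries the former H3 and a hydroxyl group made of O5 and the former H6.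

Two things stay open on this board. Where along the path does the transition state lie? And do these bonds change together or one after the other?

To follow them we need two conventions. For the bonds, the charges are IAO charges and the bond orders are of Wiberg's kind, in the IAO basis. As for the energies, barriers are counted from the complex of the two partners; unless something else is named they are given in electronic energy, in the gas phase, at B3LYP-D3(BJ)/def2-SVP.

We start at the reactant side of the stretch and look at H6 with its bonds to N6 and O5, and at H3 with its bonds to B3 and C7. 1% into the stretch of the path in which the bonds change, the electronic energy at B3LYP-D3(BJ)/def2-SVP in the gas phase stands at 7.1 kcal/mol above the complex of the two partners; H6-O5 is 1.68 Å long (bond order 0.10), H3-C7 is 2.09 Å long (0.05), H6-N6 is 1.04 Å long (0.80), B3-H3 is 1.22 Å long (0.91).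

Now to the top of the climb and our opening question. The transition state comes at 39% of the stretch of the path in which the bonds change. Judged by how far the bond changes have come, the transition state is early. The height of this saddle point comes next, and the calculation finds a barrier in electronic energy above the complex of the two partners at B3LYP-D3(BJ)/def2-SVP in the gas phase that comes to 14.0 kcal/mol. Right beside it stands a barrier in electronic energy above the complex of the two partners at ωB97M-V/def2-TZVP//B3LYP-D3(BJ)/def2-SVP in the gas phase that comes to 17.3 kcal/mol.

We stay at the saddle point and take each travelling hydrogen in turn, beginning with H6 and its two bonds. At the transition state, H6-O5 and H6-N6 are about equally far along. Now H3 and its two bonds. At the transition state, B3-H3 and H3-C7 are about equally far along.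

Our other question takes in all four bonds across the whole stretch. Along the path the bonds change in one stage. For the bonds at boron and carbon, B3-H3 reaches half of its change at 40% of the stretch of the path in which the bonds change, and H3-C7 reaches half of its change at 41% of that stretch. For the bonds at oxygen and nitrogen, H6-O5 reaches half of its change at 43% of that stretch, and H6-N6 reaches half of its change at 44% of that stretch.

We go on past the saddle point and look once more at H6 and H3, each with its two neighbours among B3, N6, C7 and O5. 50% into the stretch of the path in which the bonds change, the electronic energy at B3LYP-D3(BJ)/def2-SVP in the gas phase stands at 6.4 kcal/mol above the complex of the two partners; H6-O5 is 1.03 Å long (bond order 0.63), H3-C7 is 1.20 Å long (0.66), H6-N6 is 1.47 Å long (0.25), B3-H3 is 1.52 Å long (0.26). The point at 50% of that stretch is not the path's end: its energy stands 19.1 kcal/mol above the minimum at the product end of the path. The calculation finds a -12.7 kcal/mol reaction energy in electronic energy between the minima at the two ends of the path at B3LYP-D3(BJ)/def2-SVP in the gas phase.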